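How do I read this step from its drawn structures, atom by atom, and what margin do I keep on the barrier of a further step of its class?

Start with the groups on the reacting atoms in the drawing: `C/[N:4]=[N+:1](\C)[N-:2]c1cccc(F)c1.Cl[C:3]#[CH:7]>>C[N:4]1[N:1](C)[N:2](c2cccc(F)c2)[C:3](Cl)=[CH:7]1`.

The step drawn here, read from left to right, is a 1,3-dipolar cycloaddition of an azimine to an alkyne.

The azimine is a chain of three nitrogens. N4, at one end, carries a methyl group and is drawn double-bonded to N1. N1, the central nitrogen, carries a methyl group of its own and the formal positive charge. N2, at the other end, carries the formal negative charge and a phenyl ring with a fluorine meta to the point of attachment. The alkyne is chloroethyne, and its two ends differ: C3 carries chlorine and C7 carries hydrogen.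

Two bonds form, each between an end of the nitrogen chain and an end of the alkyne. N4-C7 joins the methyl-bearing nitrogen to the hydrogen-bearing carbon. N2-C3 joins the aryl-bearing nitrogen to the chlorine-bearing carbon. N4-N1 drops to a single bond. C7-C3, a triple bond in the alkyne, is a double bond in the product. The product has a five-membered ring of N4, N1, N2, C3 and C7, and it is drawn with no formal charge on any atom.

All barriers rest on electronic energies from B3LYP-D3(BJ)/def2-SVP; every structure stays as optimised in the gas phase; a solvent model changes the energy alone; as its zero a barrier has the separated molecules.

The barrier of this step is 13.5 kcal/mol in a conductor-like polarizable continuum model of acetonitrile, 12.2 kcal/mol in the SMD (solvation model based on density) continuum model of acetonitrile, a shift of -1.3 kcal/mol with the change of model.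

In the class as counted, 418 steps, this change of model moves the barrier by -1.0 kcal/mol in the median; -1.5 kcal/mol to -0.5 kcal/mol covers eight of ten steps; this step is one of the counted; it lies within that span.

Turning to a further step of this class, take 1.0 kcal/mol off the value in the conductor-like model of acetonitrile, and the result estimates that step's barrier in the SMD model of acetonitrile; the margin that goes with the estimate is 0.5 kcal/mol, the farthest that the span runs from its median; the margin is on the shift alone, not on how true either model is.

Worked through for this step, 13.5 kcal/mol less 1.0 kcal/mol equals 12.5 kcal/mol, while the SMD model of acetonitrile gives 12.2 kcal/mol; the two lie 0.3 kcal/mol apart, inside the margin; the barrier in the conductor-like model of acetonitrile, left as it is, lies 1.3 kcal/mol from the value computed in the SMD model of acetonitrile.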